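`C/[N:4]=[N+:3](/[NH-:7])[C:6](C)=O`

Let us start with the bonds. N7-C6 forms and C6-N3 breaks, and that is the whole of the drawn change: the acetyl group leaves one nitrogen and lands on its neighbour. We write the reactant as `C/[N:4]=[N+:3](/[NH-:7])[C:6](C)=O`. N3 carries the formal positive charge and holds three partners: N4 through a double bond, the acetyl carbon C6, and N7, which bears one hydrogen and the formal negative charge. The product is `C/[N:4]=[N:3]/[NH:7][C:6](C)=O`. There both formal charges are gone, N7 sits between N3 and the carbonyl carbon, and N4 is still drawn with its double bond to N3.

Now the saddle point. C6 moves from N3 to N7, and these two nitrogens are bonded to each other throughout. At the transition state the reacting atoms N3, C6 and N7 form a ring of three atoms.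

What do we want to know at the whiteboard? How high is the climb to that ring? And how does the number move when we keep the structures and change the level? Here we need an energy, and with it a convention: the level is B3LYP-D3(BJ)/def2-SVP in the gas phase and the energies are given in electronic energy, unless something else is named; a barrier is counted from the minimum at the reactant end of the path.

We take the levels in turn, beginning with the geometry's own. As the calculation has it, on the geometries optimised at B3LYP-D3(BJ)/def2-SVP, the saddle point's and those of the minima on both sides, the barrier in electronic energy above the minimum at the reactant end of the path in the gas phase comes to 20.6 kcal/mol at B3LYP-D3(BJ)/def2-SVP, 19.5 kcal/mol at B3LYP/def2-SVP, 20.2 kcal/mol at M06-2X/def2-TZVP and 20.1 kcal/mol at ωB97M-V/def2-TZVP.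

Next we ask what lies at the product end of the path. The geometry's own level yields a reaction energy in electronic energy between the minima at the two ends of the path at B3LYP-D3(BJ)/def2-SVP in the gas phase that comes to -37.0 kcal/mol. Then we write down a reaction energy in electronic energy between the minima at the two ends of the path at B3LYP/def2-SVP//B3LYP-D3(BJ)/def2-SVP in the gas phase that comes to -38.4 kcal/mol. The third entry is a reaction energy in electronic energy between the minima at the two ends of the path at M06-2X/def2-TZVP//B3LYP-D3(BJ)/def2-SVP in the gas phase that comes to -38.9 kcal/mol. The fourth is a reaction energy in electronic energy between the minima at the two ends of the path at ωB97M-V/def2-TZVP//B3LYP-D3(BJ)/def2-SVP in the gas phase that comes to -39.0 kcal/mol.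

Now back to the barrier and its shifts against the geometry's own level, in the same order of levels. In electronic energy in the gas phase, the change from B3LYP-D3(BJ)/def2-SVP to B3LYP/def2-SVP//B3LYP-D3(BJ)/def2-SVP lowers the barrier, counted from the minimum at the reactant end of the path, by 1.1 kcal/mol. In electronic energy in the gas phase, the change from B3LYP-D3(BJ)/def2-SVP to M06-2X/def2-TZVP//B3LYP-D3(BJ)/def2-SVP moves the barrier, counted from the minimum at the reactant end of the path, by 0.4 kcal/mol, which counts as about the same. In electronic energy in the gas phase, the change from B3LYP-D3(BJ)/def2-SVP to ωB97M-V/def2-TZVP//B3LYP-D3(BJ)/def2-SVP moves the barrier, counted from the minimum at the reactant end of the path, by 0.5 kcal/mol, which counts as about the same.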